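Across this step every bond stays in place: rings and substituents keep their connections, and the form at the end is drawn exactly as the form at the start. This holds for `c1c2[c:2]([cH:8]c(N3C[C@@H](NCC3)C)c1)[n:6]([cH:3]c(C(=O)O)c2=O)-[c:4]1[c:5](ccc[c:1]1F)[F:7]`, case A, and for `c1(F)c(-c2c3cn[n:13][c:10]([n:16]3[n:12]c2OCc2n(ncn2)C)-[c:14]2[c:11]([F:15])ccc(F)[cH:17]2)cccc1`, case B. In each the step is the passage of two joined aromatic rings through one plane. At the moving part the drawings share a plan: a benzene ring carrying fluorine substituents hangs by a single bond from a fused ring system, and each ring of the pair presents an edge on either side of that bond. They part at the root of the axis. In case A the fused side joins through N6, a ring nitrogen in the ring that holds the ketone; in case B it joins through C10, a ring carbon lying between N13 and N16. A neural network potential named OrbMol v2 gave energies and coordinates. Elsewhere, case A carries a methylpiperazine ring and a carboxylic acid, while case B carries a methyl triazole ring, linked through a methylene and an oxygen, and a fluorophenyl group.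

Case A comes first, starting from the atoms that flank its axis. Next to the axis of case A, C2 belongs to a fused ring, C3 bears a hydrogen, C1 bears a fluorine and C5 bears a fluorine. At the transition state C2 of case A faces C5 and C3 faces C1. At the transition state the twist about N6-C4 of case A comes to 12°; it is about 75° before the turn and about 80° after the turn. On the edge where C2 of case A faces C5, the closest contact at the saddle point is H8···F7 at 2.21 Å. Values are gas-phase electronic energy, counted from the starting minimum. The computation yields a climb of 25.1 kcal/mol to the saddle point for case A. One starting conformer of each molecule was followed. The end of case A lies at 0.1 kcal/mol against the start, which counts as level. The potential imitates ωB97M-V with def2-TZVPD.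

Case B follows the same order of inspection. Around C10-C14 of case B, N13 is bare, N16 belongs to a fused ring, C17 bears a hydrogen and C11 bears a fluorine. Going through the plane brings N16 of case B past C17 and N13 past C11. The twist of one ring against the other of case B reads 2° at the saddle, against about 55° before the turn and about 55° after the turn. On the edge where N16 of case B faces C17, the closest contact at the saddle point is N12···H17 at 2.10 Å. Where N13 of case B passes C11, the nearest approach is N13···F15 at 2.56 Å. Before the turn C10-C14 of case B is 1.48 Å, at the transition state 1.49 Å, after the turn 1.48 Å. The angle C10-C14-C17 of case B moves from 121° through 123° in the transition state to 121°. The energy profile holds a 4.7 kcal/mol barrier for case B and a return barrier of case B of 3.5 kcal/mol. Each molecule has a single located transition state here, and more may exist. Counted from the start, the final form of case B is 1.2 kcal/mol higher. From case B to case A the barrier goes up by 20.4 kcal/mol. Set side by side, the cases place a ring nitrogen and a ring carbon at the root of the axis, and their outer substituents also differ. These are different molecules, so a gap in barrier need not come from the axis alone.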